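Question: for the rearrangement `Clc1cccc([C@H:4]([O:3][CH:8]=[CH2:9])[CH:2]=[CH2:6])c1>>Clc1cccc(/[CH:4]=[CH:2]/[CH2:6][CH2:9][CH:8]=[O:3])c1`, how high is the barrier, how long are the two changing sigma bonds at the saddle point, and where along the change does the transition state stand?

The forecaster thought at once of one shift around a ring of six atoms. As drawn, the reactant `[CH2:9]=[CH:8][O:3][C@H:4]([CH:2]=[CH2:6])c1cccc(Cl)c1` has an oxygen, O3, that carries a vinyl group made of C8 and C9 on one side and the carbon C4 on the other. C4 also bears the chlorophenyl ring and a second vinyl group made of C2 and C6. In the product `[O:3]=[CH:8][CH2:9][CH2:6]/[CH:2]=[CH:4]/c1cccc(Cl)c1` the oxygen belongs to an aldehyde, and a chain of two methylene groups links that aldehyde to an alkene next to the ring. Reading one drawing against the other, C9-C6 forms and O3-C4 breaks. C8-O3 rises to a double bond and C4-C2 rises to a double bond. C9-C8 drops to a single bond and C2-C6 drops to a single bond.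

The forecaster reasoned that the timing would depend on what sits at C4. It argued that a stretching carbon-oxygen bond should leave partial positive or radical character on C4, and that the aryl ring would spread this character out. The forecaster concluded that the breaking should run ahead of the forming. It thought that the chlorine would take back some of this help. The forecaster judged that nothing on the unsubstituted vinyl ether side would speed the new carbon-carbon bond. A stretched carbon-oxygen separation and a still distant carbon-carbon contact were therefore expected. For the barrier, the forecaster assumed the value of an unsubstituted parent as the starting point, expected the aryl group to take something off it, and expected the chlorine to give a small part back. Overall, the saddle point was expected to lie midway in the change, and the forecaster guessed a central position.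

Now the calculation, beginning with geometry. The reacting atoms form a ring of six atoms in a chair shape at the transition state. The bond to be made is found as C9-C6 measuring 2.49 Å at the transition state, against C9-C6 measuring 1.54 Å at the product end of the path. On that distance, the blind forecast of 2.30 Å for C9-C6 at the transition state came out 0.19 Å too short. The bond to be given up starts with O3-C4 measuring 1.42 Å at the reactant end of the path, and the optimised saddle point has O3-C4 measuring 1.95 Å at the transition state. The forecast of 2.02 Å for O3-C4 came out 0.07 Å too long, which counts as a hit.

How far has each bond come? A word on the measures used: the charges are IAO charges and the bond orders are of Wiberg's kind, in the IAO basis, at B3LYP-D3(BJ)/def2-SVP. The two sigma bonds appear with a C9-C6 bond order of 0.25 at the transition state and an O3-C4 bond order of 0.41. Expressed as progress, C9-C6 has covered 25% of the way to its product bond order, while O3-C4 has covered 56% of the way to its product bond order. Around the rest of the ring one finds a C8-O3 bond order of 1.37 and a C4-C2 bond order of 1.30, and on the two former double bonds a C9-C8 bond order of 1.56 and a C2-C6 bond order of 1.62. Along the path the bonds change in one stage, and the analysis assigns a synchronicity of 0.61 at the transition state. For the pair of sigma bonds, on average the two forming and breaking bonds stand at 40% of their change in bond order at the transition state. As to where the saddle point stands, the blind forecast that the transition state would be central holds: this is a central transition state.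

The energies remain. By convention, the level is ωB97X-D/def2-TZVP//B3LYP-D3(BJ)/def2-SVP in the gas phase and the energies are given in free energy (low modes after Grimme, 1 atm), unless something else is named; a barrier is counted from the minimum at the reactant end of the path. The rearrangement comes with a reaction energy of -21.9 kcal/mol in free energy (low modes after Grimme, 1 atm) between the minima at the two ends of the path at ωB97X-D/def2-TZVP//B3LYP-D3(BJ)/def2-SVP in the gas phase. The choice of functional matters for the climb: the geometry level itself yields a 22.8 kcal/mol barrier in free energy (low modes after Grimme, 1 atm) above the minimum at the reactant end of the path at B3LYP-D3(BJ)/def2-SVP in the gas phase. A second functional on the same structures yields a 29.7 kcal/mol barrier in free energy (low modes after Grimme, 1 atm) above the minimum at the reactant end of the path at M06-2X/def2-TZVP//B3LYP-D3(BJ)/def2-SVP in the gas phase. A third functional on these structures leaves the molecule with a 28.7 kcal/mol barrier in free energy (low modes after Grimme, 1 atm) above the minimum at the reactant end of the path at ωB97X-D/def2-TZVP//B3LYP-D3(BJ)/def2-SVP in the gas phase. The blind forecast of 27.5 kcal/mol for the barrier in free energy (low modes after Grimme, 1 atm) above the minimum at the reactant end of the path at ωB97X-D/def2-TZVP//B3LYP-D3(BJ)/def2-SVP in the gas phase came out 1.2 kcal/mol too low, which counts as a hit.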